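On the reactant side stand two separate molecules, and the labelled reaction is `N#CC[N:3]=[N+:9]=[N-:7].C[C:4](C1CC1)=[CH2:8]>>C[C@:4]1(C2CC2)[N:3](CC#N)[N:9]=[N:7][CH2:8]1`. In it, partner A is `N#CC[N:3]=[N+:9]=[N-:7]`, which bears N3, N7 and N9, and partner B is `[CH2:8]=[C:4](C)C1CC1`, which bears C4 and C8. As drawn, one molecule carries an azide group on a methylene carbon next to a cyano group; the other is an alkene with a methylene end whose inner carbon holds a methyl group and a cyclopropyl ring. N3-C4 forms and N7-C8 forms, so a ring of five atoms closes in the product. In the calculation, the reactant end of the path is one complex in which the two partners lie side by side.

In the order reactant end of the path, transition state, product end, the bonds that change have these Wiberg orders (IAO basis, at B3LYP-D3(BJ)/def2-SVP): N3-C4 0.00, 0.24, 0.93; N7-C8 0.00, 0.39, 1.00; N3-N9 1.50, 1.39, 1.14; C4-C8 1.90, 1.51, 0.97; N9-N7 2.35, 2.08, 1.82. Over the bonds that form or break (N3-C4 and N7-C8), and not over those that only change their order, the synchronicity at the transition state comes to 0.81; at 1 all of them would have gone through the same share of their change in bond order. The azide group is drawn as a chain of three nitrogen atoms and the alkene carbons as a double bond, and to reach its shape at the transition state partner A needs 21.8 kcal/mol of electronic energy and partner B 7.5 kcal/mol at B3LYP-D3(BJ)/def2-SVP in the gas phase: the larger part of the distortion is partner A's. Between the azide group and the alkene the calculation finds an electronic interaction energy of -19.1 kcal/mol between the two distorted partners at the transition state at B3LYP-D3(BJ)/def2-SVP in the gas phase.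

In e, and once more in the order reactant end of the path, transition state, product end, the labelled atoms bear these IAO charges, at B3LYP-D3(BJ)/def2-SVP: N3 -0.29, -0.25, -0.12; N9 0.34, 0.17, -0.03; N7 -0.14, -0.15, -0.18; C4 0.04, 0.09, 0.11; C8 -0.34, -0.30, -0.17. N9 is the middle nitrogen of the azide group, drawn with a formal positive charge between its two nitrogen neighbours, and on the way to the transition state N9 has become more negative by 0.17 e: the largest such shift among the labelled atoms. For the alkene with its methyl and cyclopropyl groups, partner B as a whole bears a net charge of +0.15 e at the transition state: it has given up that much negative charge to the other partner. Reactant end of the path, transition state, product end: in that order, the sum of the Wiberg orders of the changing bonds that end at one atom: N9 (N3-N9 and N9-N7): 3.85, 3.47, 2.96, the transition state's neither the lowest nor the highest of the three by as much as 0.10. For the closing of the ring from the azide group and the alkene, the computed result is a barrier of 17.3 kcal/mol in electronic energy above the separated molecules at ωB97M-V/def2-TZVP//B3LYP-D3(BJ)/def2-SVP in the gas phase.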